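`C[N+:6](=[CH2:7])[N-:9]C(=O)C(F)(F)F.C/[CH:5]=[CH:4]\OC(F)(F)F`

The bonds to make are C7-C5 and N9-C4, and the step as drawn is `C[N+:6](=[CH2:7])[N-:9]C(=O)C(F)(F)F.C/[CH:5]=[CH:4]\OC(F)(F)F>>C[N:6]1[CH2:7][C@H:5](C)[C@H:4](OC(F)(F)F)[N:9]1C(=O)C(F)(F)F`. That list is settled. No bond breaks. C7-N6 drops to a single bond. C5-C4 drops to a single bond.

Now the partners, one at a time. The left one is `[CH2:7]=[N+:6](C)[N-:9]C(=O)C(F)(F)F`. In it N6 carries the positive charge, a methyl group and the double bond to the methylene carbon C7. N9 carries the negative charge and is bonded to N6 and to the carbonyl carbon of a trifluoroacetyl group. I read a chain of three atoms, C7, N6 and N9, with the reacting atoms at its two ends. The right one is `C/[CH:5]=[CH:4]\OC(F)(F)F`. Its double bond joins C5 and C4. C5 carries a methyl group. C4 carries a hydrogen and the oxygen of a trifluoromethoxy group. I pair the atoms as the labels demand: the methylene carbon C7 goes to the methyl-bearing C5, and the nitrogen N9 goes to the oxygen-bearing C4. The drawn product has a five-membered ring with two adjacent nitrogens. This path passes through an exo transition state.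

The step drawn here, read from left to right, is a 1,3-dipolar cycloaddition of an azomethine imine to an alkene.

I have the structures. I still need energies and bond data, and I fix their terms now. The level is B3LYP-D3(BJ)/def2-SVP in the gas phase, the energies are given in electronic energy and a barrier is counted from the complex of the two partners, unless something else is named. The bond orders are of Wiberg's kind, in the IAO basis and the charges are IAO charges.

I take C7-C5 and N9-C4 as my two gauges along the path. At 3% of the stretch of the path in which the bonds change, the electronic energy at B3LYP-D3(BJ)/def2-SVP in the gas phase is 6.3 kcal/mol above the complex of the two partners, with C7-C5 at 2.73 Å (bond order 0.06), N9-C4 at 2.65 Å (0.05).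

Now the height. How high does the energy stand at the top of the climb? The calculation gives a barrier of 12.4 kcal/mol at B3LYP-D3(BJ)/def2-SVP in the gas phase, in electronic energy, above the complex of the two partners. Beside it stands a barrier of 16.4 kcal/mol at ωB97M-V/def2-TZVP//B3LYP-D3(BJ)/def2-SVP in the gas phase, in electronic energy, above the complex of the two partners.

Next I want the position of that top. Where does the transition state lie? The transition state comes at 36% of the stretch of the path in which the bonds change. And how far have the bond changes come there? Judged by how far the bond changes have come at the transition state, 32% on average (under 40% early, over 60% late), the transition state is early; the per cent of the stretch says where it lies on the way, which is another measure.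

Which of my two gauges has moved further at that point? At the transition state, N9-C4 is less advanced than C7-C5. Do C7-C5 and N9-C4 change together or one after the other? Along the path C7-C5 changes before N9-C4. C7-C5 has made half of its change by 40% of the stretch of the path in which the bonds change, and N9-C4 has made half of its change by 61% of that stretch. The path runs in one stage.

I now read C7-C5 and N9-C4 once more, on the descent. At 98% of the stretch of the path in which the bonds change, the electronic energy at B3LYP-D3(BJ)/def2-SVP in the gas phase is 20.3 kcal/mol below the complex of the two partners, with C7-C5 at 1.54 Å (bond order 0.97), N9-C4 at 1.60 Å (0.89). From the point at 98% of that stretch the energy has 15.6 kcal/mol yet to fall to the minimum at the product end of the path. The step as a whole has a reaction energy of -35.9 kcal/mol at B3LYP-D3(BJ)/def2-SVP in the gas phase, in electronic energy, between the minima at the two ends of the path.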